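I start at the reactant end, with every bond still as drawn. The molecule is `[H]/[N:9]=[C:4](\[O:6][CH3:10])[NH:5]C=O`. C4 is the centre. It carries the imine nitrogen N9, the methoxy oxygen O6 and the amide nitrogen N5. N5 holds H5 and a formyl group. O6 holds the methyl carbon C10, and H10 is one of the hydrogens on C10.

Now the product side. I read three fragments: `[CH2:10]=[O:6]`, `[NH:9]=[C:4]=[N:5]C=O` and `[H][H]`. That tells me what has to happen. O6-C4 breaks. C10-H10 breaks. N5-H5 breaks. H10-H5 forms. C10-O6 rises to a double bond, and that gives the first fragment. C4-N5 rises to a double bond, and that gives the cumulated system of the second.

I trace the atoms that take part. H5, N5, C4, O6, C10, H10, and back to H5. Six atoms in a ring at the transition state. N9 stands outside that ring, joined to C4.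

My questions. Where on the path does the transition state lie? Do the two bonds to hydrogen, C10-H10 and N5-H5, change one by one or as a pair? How high is the barrier?

I need conventions to go on. For the energies, energies are given in electronic energy at B3LYP-D3(BJ)/def2-SVP in the gas phase, unless something else is named, and a barrier is counted from the minimum at the reactant end of the path. For the bonds, the charges are IAO charges and the bond orders are of Wiberg's kind, in the IAO basis.

I walk the path from the reactant end. I take a point near the start of the stretch and look at the distance between the two hydrogens and at the link from C4 to the methoxy oxygen. The calculation finds that at 3% of the stretch of the path in which the bonds change the electronic energy at B3LYP-D3(BJ)/def2-SVP in the gas phase is 21.5 kcal/mol above the minimum at the reactant end of the path, with H10-H5 at 1.59 Å (bond order 0.02), C10-H10 at 1.12 Å (0.94), O6-C4 at 1.59 Å (0.86), N5-H5 at 1.02 Å (0.86).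

Next I ask where the top is. In the calculation, the transition state comes at 62% of the stretch of the path in which the bonds change. By bond progress, judged by how far the bond changes have come, the transition state is late.

Now the pair of bonds to hydrogen. Each gives up one atom to the new molecule. How do they move relative to each other? The computed path answers that along the path C10-H10 and N5-H5 change together.

I step past the top. What is there to look at? The hydrogen molecule, and what remains of the three bonds that hold the fragments to each other. There, at 74% of the stretch of the path in which the bonds change the electronic energy at B3LYP-D3(BJ)/def2-SVP in the gas phase is 77.4 kcal/mol above the minimum at the reactant end of the path, with H10-H5 at 0.80 Å (bond order 0.74), C10-H10 at 1.79 Å (0.13), O6-C4 at 2.14 Å (0.12), N5-H5 at 1.64 Å (0.15).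

One question remains, the height. The path's own top stands for a barrier in electronic energy above the minimum at the reactant end of the path at B3LYP-D3(BJ)/def2-SVP in the gas phase that comes to 81.0 kcal/mol. On the same geometries, the second level yields a barrier in electronic energy above the minimum at the reactant end of the path at ωB97M-V/def2-TZVP//B3LYP-D3(BJ)/def2-SVP in the gas phase that comes to 88.9 kcal/mol.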